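Look first at what sits on the reacting atoms in the reaction as drawn, `C#[C:9]/[N:7]=[C:3](/N)[NH:5]C>>C#[C:9][NH:5]C.N[C:3]#[N:7]`. In this step, as in every member of its class, a carbon-nitrogen bond forms, two carbon-nitrogen bonds break and a carbon-nitrogen double bond becomes a triple bond; the members are steps that start from one molecule, all from a public data set and recomputed here. For the class it counts which bonds change and which of them share an atom, nothing else in the molecule; no member has more than 9 non-hydrogen atoms. What is the reactant? It is a guanidine: its central carbon C3 bears three nitrogens, namely an amino group, N5 and N7. N5 carries a hydrogen and a methyl group and is singly bonded to C3, while N7 is joined to C3 by a double bond. On its other side N7 bears an ethynyl group, attached through C9, and C9 is triply bonded to a terminal carbon with one hydrogen. Which atoms take part? You need C3, N5, N7 and C9. Which bonds change? N5-C9 forms, N7-C9 breaks, N5-C3 breaks, and C3-N7 rises to a triple bond, all in the same step. At the saddle point these reacting atoms form a ring of four atoms. What comes out? You get two molecules. The new bond N5-C9 gives `C#[C:9][NH:5]C`, in which N5 now bears the ethynyl group beside its methyl group and hydrogen. The new triple bond C3-N7 gives cyanamide, `[N:7]#[C:3]N`, with C3 now bearing the amino group and N7 bearing no substituent. The geometries come from B3LYP-D3(BJ)/def2-SVP; the barriers, electronic energies in the gas phase, count from the minimum at the reactant end of the path. At B3LYP/def2-SVP this step's barrier is 90.8 kcal/mol, at B3LYP-D3(BJ)/def2-SVP 89.8 kcal/mol: a move by -1.0 kcal/mol. That move has a median of -0.8 kcal/mol in its class (36 steps computed alike) and runs from -1.7 kcal/mol to -0.1 kcal/mol in eight of ten: this step lies inside that span. Here the allowance outweighs the class's median move, -0.8 kcal/mol; the barrier at B3LYP-D3(BJ)/def2-SVP of a next step computed alike is estimated by its barrier at B3LYP/def2-SVP with the class's median added, give or take 0.9 kcal/mol: of the steps counted, eight of ten or more bear that out. Taken as it is, this step's barrier at B3LYP/def2-SVP misses the one at B3LYP-D3(BJ)/def2-SVP by 1.0 kcal/mol; the class's median added gives a sum of 90.0 kcal/mol, 0.2 kcal/mol away: within the allowance. This step belongs to the 36 steps counted.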